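`C=CC[N+:3](=[CH2:1])[O-:7].C[C:5]#[C:4]CO`

Student: How high is the barrier for this ring closure, and how far does the number depend on the level at which it is evaluated?

Tutor: Begin with the bonds. C1-C4 forms and O7-C5 forms; these are the two new bonds, and nothing is marked as breaking. The reaction is `C=CC[N+:3](=[CH2:1])[O-:7].C[C:5]#[C:4]CO>>C=CC[N:3]1[CH2:1][C:4](CO)=[C:5](C)[O:7]1`. One partner, `C=CC[N+:3](=[CH2:1])[O-:7]`, carries a three-atom chain C1, N3, O7, with a formal positive charge on N3 and a formal negative charge on O7; an allyl group hangs on N3. The other partner, `C[C:5]#[C:4]CO`, is an alkyne whose C4 bears the hydroxymethyl group and whose C5 bears the methyl group. The methylene end C1 meets C4, and the oxygen O7 meets C5. As drawn, C1-N3 drops to a single bond, and C4-C5 goes from triple to double. The formal charges on N3 and O7 are gone in the product `C=CC[N:3]1[CH2:1][C:4](CO)=[C:5](C)[O:7]1`, which holds a ring of five atoms. At the saddle point the reacting atoms C1, N3, O7, C5 and C4 likewise form a ring of five atoms.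

The saddle point and the minima on both sides were optimised at B3LYP-D3(BJ)/def2-SVP in the gas phase; each further level is a single point on those geometries. A convention is needed now: barriers are counted from the separated molecules; unless something else is named they are given in electronic energy, in the gas phase, at B3LYP-D3(BJ)/def2-SVP.

What does the climb cost at the geometry's own level? The optimised structures yield a barrier of 7.1 kcal/mol in electronic energy above the separated molecules at B3LYP-D3(BJ)/def2-SVP in the gas phase. What is set free once the ring has closed? The same calculation finds a reaction energy in electronic energy between the separate, relaxed molecules of the two sides at B3LYP-D3(BJ)/def2-SVP in the gas phase that comes to -52.0 kcal/mol.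

What part does the dispersion term play in that barrier? Here, at B3LYP-D3(BJ)/def2-SVP, in electronic energy, the D3(BJ) dispersion term lowers the barrier, counted from the separated molecules, by 7.2 kcal/mol. With that term left out and the basis set kept, the single points on those geometries give a barrier of 14.3 kcal/mol in electronic energy above the separated molecules at B3LYP/def2-SVP//B3LYP-D3(BJ)/def2-SVP in the gas phase, beside a reaction energy in electronic energy between the separate, relaxed molecules of the two sides at B3LYP/def2-SVP//B3LYP-D3(BJ)/def2-SVP in the gas phase that comes to -43.7 kcal/mol.

Now change the basis set. What comes of the barrier with the dispersion term in place? The answer is a barrier of 6.2 kcal/mol in electronic energy above the separated molecules at B3LYP-D3(BJ)/6-31G(d)//B3LYP-D3(BJ)/def2-SVP in the gas phase. As for the shift, set against B3LYP-D3(BJ)/def2-SVP, B3LYP-D3(BJ)/6-31G(d)//B3LYP-D3(BJ)/def2-SVP moves the barrier, counted from the separated molecules, by 1.0 kcal/mol, which counts as about the same, both in electronic energy in the gas phase.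

Next, the same basis set with the dispersion term removed. On the same geometries this comes to a barrier of 13.4 kcal/mol in electronic energy above the separated molecules at B3LYP/6-31G(d)//B3LYP-D3(BJ)/def2-SVP in the gas phase. Against the starting level, set against B3LYP-D3(BJ)/def2-SVP, B3LYP/6-31G(d)//B3LYP-D3(BJ)/def2-SVP raises the barrier, counted from the separated molecules, by 6.2 kcal/mol, both in electronic energy in the gas phase.

One level remains, with another functional. How high is the saddle point there? It stands at a barrier of 8.7 kcal/mol in electronic energy above the separated molecules at M06-2X/6-31G(d)//B3LYP-D3(BJ)/def2-SVP in the gas phase. For the product side there is a reaction energy in electronic energy between the separate, relaxed molecules of the two sides at M06-2X/6-31G(d)//B3LYP-D3(BJ)/def2-SVP in the gas phase that comes to -58.2 kcal/mol. As to the shift, set against B3LYP-D3(BJ)/def2-SVP, M06-2X/6-31G(d)//B3LYP-D3(BJ)/def2-SVP raises the barrier, counted from the separated molecules, by 1.6 kcal/mol, both in electronic energy in the gas phase. Outside that comparison, for steps of this kind the more reliable ωB97M-V/def2-TZVP puts the reaction energy about 5 kcal/mol higher than M06-2X/6-31G(d) does, which would make it about -53 kcal/mol for this step. ωB97M-V/def2-TZVP also gives this step a barrier of 11.8 kcal/mol.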